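The forecaster's first thought on seeing the two structures was of the ester group on its quaternary ring carbon.

What does the step look like? It is drawn as `CO[C:5](=O)[C@:3]1(C)[CH:2]=[CH:1][C:6](C2OCCO2)=[CH:9]1>>CO[C:5](=O)[C@@H:9]1[C:3](C)=[CH:2][CH:1]=[C:6]1C1OCCO1`. As drawn, from left to right, this step is a [1,5]-sigmatropic shift of an acyl group around a cyclopentadiene ring. The ring of the reactant has five carbon atoms. C5 is the carbonyl carbon of the ester group, C3 carries that group and the methyl group, and C9 is the ring neighbour of C3. C6 carries the dioxolane ring. C5-C3 breaks and C5-C9 forms. In the ring, C3-C2 rises to a double bond and C6-C1 rises to a double bond. C9-C6 drops to a single bond and C1-C2 drops to a single bond.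

How hard should this move be? The forecaster reasoned that a migrating carbonyl carbon would move more easily than an alkyl carbon. It thought that the empty carbon-oxygen antibonding orbital could take up electron density from the diene fragment at the transition state. The forecaster judged an ester to be less electrophilic than a ketone or aldehyde, so it expected a barrier above the very easy acyl case and clearly below an alkyl shift.

What should the transition state look like? The forecaster pictured C5 above the edge shared by C3 and C9, with both partial bonds stretched. It expected the methyl group and the substituted alkene to give a more stable conjugated diene that would lie below the reactant. The forecaster reasoned that the transition state should therefore be shifted toward the reactant side, with C5-C3 still a little shorter than C5-C9. It expected a nearly symmetric bridged arrangement, biased slightly early.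

How high is the climb? What follows is electronic energy at ωB97M-V/def2-TZVP on geometries from B3LYP-D3(BJ)/def2-SVP in the gas phase wherever nothing else is named, with each barrier counted from the minimum at the reactant end of the path. The calculation arrives at a barrier in electronic energy above the minimum at the reactant end of the path at ωB97M-V/def2-TZVP//B3LYP-D3(BJ)/def2-SVP in the gas phase that comes to 30.7 kcal/mol. The blind forecast of 27.0 kcal/mol for the barrier in electronic energy above the minimum at the reactant end of the path at ωB97M-V/def2-TZVP//B3LYP-D3(BJ)/def2-SVP in the gas phase came out 3.7 kcal/mol too low.

Where does the product lie? The step has a reaction energy in electronic energy between the minima at the two ends of the path at ωB97M-V/def2-TZVP//B3LYP-D3(BJ)/def2-SVP in the gas phase that comes to -5.1 kcal/mol.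

How long are the two partial bonds at the saddle point? The bond that breaks starts from a C5-C3 distance of 1.54 Å at the reactant end of the path. The optimised transition state has a C5-C3 distance of 1.87 Å at the transition state. The forecast of 2.15 Å for C5-C3 came out 0.28 Å too long.

The bond that forms ends the path with a C5-C9 distance of 1.52 Å at the product end of the path. The saddle point has a C5-C9 distance of 1.84 Å at the transition state. The forecast of 2.25 Å for C5-C9 came out 0.41 Å too long.

What do the atoms and the ring bonds look like at that point? The charges are IAO charges and the bond orders are of Wiberg's kind, in the IAO basis, at B3LYP-D3(BJ)/def2-SVP. The carbonyl carbon has a charge of 0.51 e on C5 at the reactant end of the path and a charge of 0.52 e on C5 at the transition state. The ring carbon that receives it has a charge of -0.14 e on C9 at the reactant end of the path and a charge of -0.14 e on C9 at the transition state. Around the ring, the computed structure has a C3-C2 bond order of 1.30, a C6-C1 bond order of 1.39 and a C9-C6 bond order of 1.31. The fourth ring bond in the list has a C1-C2 bond order of 1.46.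

How far has the exchange of partners come at the saddle point? The two bonds at the migrating carbon show a C5-C3 bond order of 0.44 and a C5-C9 bond order of 0.46. C5-C3 stands at 52% of its change in bond order, and C5-C9 stands at 48% of its change in bond order. The two forming and breaking bonds have made 50% of their change in bond order on average. The blind forecast that the transition state would be early does not hold: the saddle point is central.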